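Reacting atoms as drawn, left side, `COC(OC)[CH2:5][C:9]Cl`: this is a chlorocarbene, with C9 as the carbene carbon, carrying chlorine and bonded to C5. C5 is a methylene carbon, one of its two hydrogens named H5, and its other neighbour is an acetal carbon with two methoxy groups and one hydrogen. Right side, `COC(OC)/[CH:5]=[CH:9]/Cl`: a chloroalkene, drawn with the chlorine and the acetal carbon trans. The step drawn here, read from left to right, is a 1,2-shift of hydrogen in a singlet carbene. New on the product side is H5-C9, and H5-C5 is gone: H5 passes from C5 to C9. C5-C9 rises to a double bond. On the product side C9 carries the former H5 and the chlorine, and C5 carries one hydrogen and the acetal carbon. Both levels are run on one set of geometries, from B3LYP-D3(BJ)/def2-SVP; all energies are electronic energies in the gas phase; reaction energies are differences between the reactant and the product, each at its lowest located minimum. This step's reaction energy reads -61.9 kcal/mol at B3LYP-D3(BJ)/def2-SVP and -60.8 kcal/mol at B3LYP-D3(BJ)/def2-TZVP; that is a shift of +1.1 kcal/mol. In this class, with 117 steps counted, the same change of level shifts the reaction energy by +1.5 kcal/mol in the median, by +0.7 kcal/mol to +2.2 kcal/mol in eight of ten; this step, one of those counted, lies inside that span. On a further step of the class, the estimate of the reaction energy at B3LYP-D3(BJ)/def2-TZVP is the value at B3LYP-D3(BJ)/def2-SVP plus 1.5 kcal/mol, with a margin of 0.8 kcal/mol, that span's farthest reach from its median; the margin is on the shift between the two levels alone, not on how accurate either level is. Applied to this step, the rule turns -61.9 kcal/mol into -60.4 kcal/mol (plus 1.5 kcal/mol), against -60.8 kcal/mol at B3LYP-D3(BJ)/def2-TZVP, 0.4 kcal/mol away, inside the margin.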